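The reactant `C[Se@@:7](=[O:3])[C:6]1([CH3:1])CCCC1` has a selenium atom, Se7, that carries three groups: a methyl group, the oxygen O3 joined by a double bond, and the ring carbon C6. The ring is a saturated carbocycle of five atoms. C6 is quaternary: besides Se7 and its two ring neighbours it bears the methyl carbon C1, and one of the three hydrogens on C1 is named H1. The reacting atoms form a chain that runs from O3 through Se7 and C6 to C1 and on to H1. C6 carries no hydrogen, and the hydrogen that moves comes from the methyl carbon C1.

The whole step as drawn is `C[Se@@:7](=[O:3])[C:6]1([CH3:1])CCCC1>>C[Se:7][OH:3].C1CC[C:6](=[CH2:1])C1`. The step drawn here, read from left to right, is a selenoxide syn elimination. Comparing the two sides, H1-O3 forms, H1-C1 breaks and C6-Se7 breaks. C1-C6 rises to a double bond, and Se7-O3 drops to a single bond. On the right stand two molecules: one has O3 between Se7 and H1, with the methyl group still on Se7; the other keeps the five-membered ring, with C6 as the ring atom that carries the methylene end C1.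

The level is B3LYP-D3(BJ)/def2-SVP in the gas phase and the energies are given in electronic energy, unless something else is named; a barrier is counted from the minimum at the reactant end of the path. Throughout, bond orders are Wiberg bond orders in the IAO basis. Do the two bonds at H1 change together, or one after the other? Along the path H1-C1 and H1-O3 change together. And at what point of the path is each of the three drawn bonds half changed? H1-C1 is half changed at 58% of the stretch of the path in which the bonds change, H1-O3 is half changed at 59% of that stretch, and C6-Se7 is half changed at 56% of that stretch.

The walk along the path starts at H1, the atom shared by H1-C1 and H1-O3, and goes on to C6-Se7. 50% into the stretch of the path in which the bonds change, the electronic energy at B3LYP-D3(BJ)/def2-SVP in the gas phase stands at 15.6 kcal/mol above the minimum at the reactant end of the path; H1-O3 is 1.52 Å long (bond order 0.21), H1-C1 is 1.17 Å long (0.70), C6-Se7 is 2.57 Å long (0.48). Where does the transition state lie? The transition state lies at 57% of the stretch of the path in which the bonds change. How high is the barrier to this change? The calculation finds a barrier of 16.8 kcal/mol in electronic energy above the minimum at the reactant end of the path at B3LYP-D3(BJ)/def2-SVP in the gas phase. Beside it stands a barrier of 25.2 kcal/mol in electronic energy above the minimum at the reactant end of the path at ωB97M-V/def2-TZVP//B3LYP-D3(BJ)/def2-SVP in the gas phase. Judged by how far the bond changes have come at the transition state, 47% on average (under 40% early, over 60% late), the transition state is central; the per cent of the stretch says where it lies on the way, which is another measure.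

The next look goes again to H1-O3, H1-C1 and C6-Se7. 74% into the stretch of the path in which the bonds change, the electronic energy at B3LYP-D3(BJ)/def2-SVP in the gas phase stands at 7.2 kcal/mol above the minimum at the reactant end of the path; H1-O3 is 1.00 Å long (bond order 0.73), H1-C1 is 1.71 Å long (0.13), C6-Se7 is 2.70 Å long (0.14). The point at 74% of that stretch is not the path's end: its energy stands 14.1 kcal/mol above the minimum at the product end of the path. The step has a -6.9 kcal/mol reaction energy in electronic energy between the minima at the two ends of the path at B3LYP-D3(BJ)/def2-SVP in the gas phase.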